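Which bonds have to be made and broken is read from the labelled reaction `CCC[C:6]#[N+:9][S-:5].c1cncc([C:8]#[CH:3])c1>>CCC[c:6]1[n:9][s:5][c:8](-c2cccnc2)[cH:3]1`. As drawn, from left to right, this step is a 1,3-dipolar cycloaddition of a nitrile sulfide to an alkyne. Two bonds form, C6-C3 and S5-C8, and no bond in the drawn structures breaks. The nitrile sulfide `CCC[C:6]#[N+:9][S-:5]` is an open chain of three reacting atoms: C6 is triply bonded to N9, and N9 is bonded to S5. N9 carries a formal positive charge and S5 a formal negative charge. C6 bears a propyl group as its only substituent, so the two ends of this chain are C6 and S5. The alkyne `[CH:3]#[C:8]c1cccnc1` is a terminal one. Its triple bond joins C3, which bears a hydrogen, to C8, which bears a pyridine ring. That ring is six-membered, with one ring nitrogen, and its attachment carbon is separated from that nitrogen by one ring carbon. The new bond C6-C3 joins the propyl-bearing carbon to the hydrogen-bearing alkyne carbon, and the new bond S5-C8 joins the sulfur to the alkyne carbon that carries the pyridine ring. C6-N9 and C3-C8, triple bonds as drawn in the reactants, remain links between the same atoms and are drawn as ring bonds in the product. The product contains a new five-membered ring made up of one sulfur, one nitrogen and three carbons, and it carries no formal charges: C6 now holds the propyl group, C3 its hydrogen and C8 the pyridine ring. Both barriers are electronic energies in the gas phase, counted from the separated molecules, on geometries from B3LYP-D3(BJ)/def2-SVP. This step's barrier reads 12.8 kcal/mol at M06-2X/def2-TZVP and 11.5 kcal/mol at ωB97M-V/def2-TZVP, a move by -1.3 kcal/mol. In its class, 298 steps computed alike, the same change comes to -1.8 kcal/mol in the median and to between -2.5 kcal/mol and -1.2 kcal/mol in eight of ten: this step lies inside that span. Add the class's median to a barrier at M06-2X/def2-TZVP: in eight of ten or more of these steps the sum lay within 0.7 kcal/mol of the barrier at ωB97M-V/def2-TZVP; on a next step of the class allow for as much. This step's own sum, 11.0 kcal/mol, misses its barrier at ωB97M-V/def2-TZVP by 0.5 kcal/mol: within the allowance.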